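Student: When people quote "the barrier" of this step, which number do they mean?

Tutor: Begin with the drawing: `[C@@H]12C[C@H]3[C@H]4[C@@H]1C[C@H]1[C@@H]2[C@@H]3[C@H]1[C@H]4[N:4](C)CCCc1cccc(F)c1.C=C[CH2:8][Br:6]>>C=C[CH2:8][N@@+:4](C)(CCCc1cccc(F)c1)[C@H]1[C@@H]2[C@@H]3C[C@H]4[C@H]5[C@@H]3C[C@@H]2[C@H]5[C@H]41.[Br-:6]`. N4 carries three carbon groups: a methyl group, a three-carbon chain ending in a fluorinated benzene ring, and a ring carbon of a saturated polycyclic framework. C8 is a methylene carbon bonded to Br6 and to a vinyl group. What happens here is an SN2 attack on an alkyl halide by a tertiary amine. Between the two sides of the drawing, N4-C8 forms and C8-Br6 breaks. In the product, N4 bears a formal positive charge and Br6 stands alone as bromide.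

So how high is the saddle point between those two sides? In which kind of energy is that height told, and from where is it counted? We need a convention for the answer: counting starts at the isolated molecules, with gas-phase electronic energy, where nothing else is named. The energies and coordinates were obtained with OrbMol v2 (a neural network potential). For this step the computation shows a 20.6 kcal/mol barrier, in electronic energy, above the isolated molecules. The path was traced from one initial conformer.

Now turn to another kind of energy. In the treatment of low modes after Grimme, each vibration's entropy lies between that of a harmonic oscillator and that of a free rotor, and the softer the vibration, the closer it comes to the rotor, while zero-point energy and enthalpy stay harmonic. The barrier measured from the separate molecules goes up by 15.0 kcal/mol as free energy (low modes after Grimme, 1 atm and 298 K) replaces electronic energy. The same saddle point now carries a 35.6 kcal/mol barrier, in free energy, above the separated molecules.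

And where does the count begin: at the isolated molecules, or at the two partners lying together? The electronic barrier is 6.3 kcal/mol higher from the two partners' complex than from the separate molecules. On that footing the saddle point carries a 26.9 kcal/mol barrier, in electronic energy, above the complex of both partners. The remaining number for this one saddle point is a 29.5 kcal/mol barrier, in free energy, above the complex of both partners. The potential aims to copy ωB97M-V with def2-TZVPD.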